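`CS[C:3]([O:8][C@@H:7](CC(F)(F)F)[CH2:2]C)=[S:5]`

A: Start with the ring of six reacting atoms at the saddle point, H2, C2, C7, O8, C3 and S5, in the step `CS[C:3]([O:8][C@@H:7](CC(F)(F)F)[CH2:2]C)=[S:5]>>C/[CH:2]=[CH:7]\CC(F)(F)F.CS[C:3](=[O:8])[SH:5]`. As drawn, from left to right, this step is a Chugaev elimination.

B: What changes around that ring?

A: The drawing tells us. S5 is the sulfur drawn double to C3, and it takes H2 from C2: H2-S5 forms and H2-C2 breaks. C7-O8 breaks as well. C7 carries the trifluoroethyl group and C2 carries the methyl group. C2-C7 rises to a double bond, O8-C3 rises to a double bond, and C3-S5 drops to a single bond. Two molecules leave the ring: an alkene, and a fragment with the former H2 on S5.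

B: How high does this saddle point stand? And how far does that number differ from one level to another?

A: There is one set of geometries. The saddle point and the minima on both sides were optimised at B3LYP-D3(BJ)/def2-SVP, and each other level is a single point on those structures. Here the setting, unless another is named: electronic energy, B3LYP-D3(BJ)/def2-SVP, the gas phase, with a barrier measured from the reactant at its lowest located minimum.

B: Shifts before barriers, then. Begin with the two levels that share a basis set.

A: In the calculation, with B3LYP-D3(BJ)/def2-SVP as the reference, B3LYP/6-31G(d)//B3LYP-D3(BJ)/def2-SVP gives a barrier, counted from the reactant at its lowest located minimum, that is 1.1 kcal/mol higher, in electronic energy in the gas phase. For the second of the pair, with B3LYP-D3(BJ)/def2-SVP as the reference, M06-2X/6-31G(d)//B3LYP-D3(BJ)/def2-SVP gives a barrier, counted from the reactant at its lowest located minimum, that is 9.7 kcal/mol higher, in electronic energy in the gas phase.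

B: And the three remaining levels?

A: Computed on the same structures, with B3LYP-D3(BJ)/def2-SVP as the reference, PBE0-D3(BJ)/def2-TZVP//B3LYP-D3(BJ)/def2-SVP moves the barrier, counted from the reactant at its lowest located minimum, by no more than 0.2 kcal/mol, in electronic energy in the gas phase: the two values count as about the same. Next in the row, with B3LYP-D3(BJ)/def2-SVP as the reference, ωB97M-V/def2-TZVP//B3LYP-D3(BJ)/def2-SVP gives a barrier, counted from the reactant at its lowest located minimum, that is 5.4 kcal/mol higher, in electronic energy in the gas phase. To close the row, with B3LYP-D3(BJ)/def2-SVP as the reference, ωB97X-D/def2-TZVP//B3LYP-D3(BJ)/def2-SVP gives a barrier, counted from the reactant at its lowest located minimum, that is 3.3 kcal/mol higher, in electronic energy in the gas phase.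

B: Now the barriers themselves, in that order, opening with the level of the geometry.

A: As computed for this saddle point, level after level on the same structures (the saddle point and the minima on both sides, from B3LYP-D3(BJ)/def2-SVP), the barrier in electronic energy above the reactant at its lowest located minimum in the gas phase reads 38.5 kcal/mol at B3LYP-D3(BJ)/def2-SVP, 39.6 kcal/mol at B3LYP/6-31G(d), 48.2 kcal/mol at M06-2X/6-31G(d), 38.7 kcal/mol at PBE0-D3(BJ)/def2-TZVP, 43.9 kcal/mol at ωB97M-V/def2-TZVP and 41.8 kcal/mol at ωB97X-D/def2-TZVP.

B: And the energy between the two sides, `CC[C@H](CC(F)(F)F)OC(=S)SC` on the left, `C/C=C\CC(F)(F)F` and `CSC(=O)S` on the right? Take the levels in the same order.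

A: For the geometry's own level the calculation finds a reaction energy that comes to 16.0 kcal/mol between the separate, relaxed molecules of the two sides, in electronic energy at B3LYP-D3(BJ)/def2-SVP in the gas phase. The first single point on the same minima gives a reaction energy that comes to 12.1 kcal/mol between the separate, relaxed molecules of the two sides, in electronic energy at B3LYP/6-31G(d)//B3LYP-D3(BJ)/def2-SVP in the gas phase. Next comes a reaction energy that comes to 21.9 kcal/mol between the separate, relaxed molecules of the two sides, in electronic energy at M06-2X/6-31G(d)//B3LYP-D3(BJ)/def2-SVP in the gas phase. Then stands a reaction energy that comes to 13.3 kcal/mol between the separate, relaxed molecules of the two sides, in electronic energy at PBE0-D3(BJ)/def2-TZVP//B3LYP-D3(BJ)/def2-SVP in the gas phase. Behind it comes a reaction energy that comes to 12.5 kcal/mol between the separate, relaxed molecules of the two sides, in electronic energy at ωB97M-V/def2-TZVP//B3LYP-D3(BJ)/def2-SVP in the gas phase. The row closes with a reaction energy that comes to 10.4 kcal/mol between the separate, relaxed molecules of the two sides, in electronic energy at ωB97X-D/def2-TZVP//B3LYP-D3(BJ)/def2-SVP in the gas phase.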